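Look at the reaction as drawn, `c1c[c:1]([N:3]=[N+:2]=[N-:9])[n:5]cc1C1CCC1>>c1c[c:1]2[n:3][n:2][n:9][n:5]2cc1C1CCC1`: on the left, C1 of a pyridine ring carries an azide group, and the ring nitrogen N5 stands right next to C1. The step drawn here, read from left to right, is an azide-tetrazole ring closure.

What do you have on the left? One neutral molecule, a pyridine with two substituents. The azide chain runs from C1 through N3 and N2 to N9, with a formal plus charge on N2 and a formal minus charge on N9, and N9 is the open end, bonded to N2 alone. N5 has two ring neighbours: C1 and a carbon with one hydrogen. The ring carbon beyond that one bears a cyclobutyl group.

And on the right? One neutral bicyclic molecule. Which bond is new? N5-N9, and it closes a five-membered ring of C1, N3, N2, N9 and N5. Which bond is gone? None: the drawing loses no connection between atoms. C1-N3, drawn single in the azide, gains double-bond character in the new ring, while N2-N3, drawn double in the azide, loses double-bond character. N2-N9 is drawn double in the azide and is a bond of the new ring on the right. The formal charges on N2 and N9 are absent there. N5 now has three ring bonds and belongs to both rings, as does C1.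

The comparison is of electronic energies in the gas phase; a reaction energy is the difference between the reactant and the product, each at its lowest located minimum; one set of geometries, optimised at B3LYP-D3(BJ)/def2-SVP, serves both levels. The reaction energy of this step is -2.8 kcal/mol at M06-2X/def2-TZVP, -5.2 kcal/mol at ωB97M-V/def2-TZVP; the shift is -2.4 kcal/mol. Within the class, over 401 counted steps, the shift has its median at -2.4 kcal/mol; -2.9 kcal/mol to -2.2 kcal/mol holds eight of ten; this step is among those counted and lies inside that span. Given a further step of the class, take 2.4 kcal/mol off its reaction energy at M06-2X/def2-TZVP to estimate the one at ωB97M-V/def2-TZVP, allowing 0.5 kcal/mol, that span's farthest reach from its median; what the margin covers is the shift's spread among the counted steps, not the error of either level. On this step -2.8 kcal/mol less 2.4 kcal/mol gives -5.2 kcal/mol, which is the value computed at ωB97M-V/def2-TZVP to the tenth.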